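The forecaster's first thought on seeing `C[C@@H:9](c1ccoc1)[OH:1].C/[CH:5]=[N:8]/C>>C[C:9](c1ccoc1)=[O:1].C[CH2:5][NH:8]C` was that both moving hydrogens would travel in a single cyclic transition state. The step drawn here, read from left to right, is an uncatalysed transfer of two hydrogens from an alcohol to an imine. Partner A is `C[C@H:9]([OH:1])c1ccoc1`, which bears O1, H9, H1 and C9, and partner B is `C/[CH:5]=[N:8]/C`, which bears C5 and N8. In the drawing, C9 carries a methyl group, the furan ring, the hydroxyl oxygen O1 and H9, while C5 carries a methyl group and is double-bonded to N8, which bears a methyl group of its own. Two bonds form, H9-C5 and H1-N8, and two break, H9-C9 and O1-H1. On the product side, C9-O1 has risen to a double bond and C5-N8 has dropped to a single bond.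

The forecaster reasoned that H9 would move as a hydride toward C5, and that H1 would move as a proton toward N8. It reasoned that the barrier would come from stretching a strong carbon-hydrogen bond and an oxygen-hydrogen bond at once, with no catalyst or polar medium to help. It thought the nitrogen would accept the proton readily, and that should ease the cost somewhat. For the geometry, H9 should stand roughly midway between C9 and C5. The forecaster argued that N8 was basic enough to pull H1 early, so the proton should be further along than the hydride and its forming bond should be the shorter of the two. The forecaster expected the furan ring to help the departure of the hydride, and the conjugated ketone should make the step mildly exothermic. With both hydrogens partly transferred, the transition state should be central.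

The calculation takes up the energy of the step first. Unless something else is named, an energy here is an electronic energy at ωB97M-V/def2-TZVP on geometries from B3LYP-D3(BJ)/def2-SVP in the gas phase, and a barrier is counted from the separated molecules. The climb divides into what each molecule pays to deform and what the two win back from one another. The 60.4 kcal/mol of electronic energy to distort partner A, the 10.0 kcal/mol of electronic energy to distort partner B and the electronic interaction energy of -54.0 kcal/mol between them add up to the barrier of 16.4 kcal/mol in electronic energy above the separated molecules at B3LYP-D3(BJ)/def2-SVP in the gas phase. The medium was varied as well. Going from the gas phase to the SMD (solvation model based on density) continuum model of acetonitrile at B3LYP-D3(BJ)/def2-SVP, in electronic energy, raises the barrier, counted from the separated molecules, by 1.3 kcal/mol. Going from the gas phase to the SMD (solvation model based on density) continuum model of toluene at B3LYP-D3(BJ)/def2-SVP, in electronic energy, moves the barrier, counted from the separated molecules, by 1.0 kcal/mol, which counts as about the same. As to how high the step stands across the functionals and basis sets, on the geometries optimised at B3LYP-D3(BJ)/def2-SVP, the saddle point's and those of the minima on both sides, the barrier in electronic energy above the separated molecules in the gas phase comes to 16.4 kcal/mol at B3LYP-D3(BJ)/def2-SVP, 27.1 kcal/mol at M06-2X/def2-TZVP, 15.0 kcal/mol at PBE0-D3(BJ)/def2-SVP, 19.4 kcal/mol at PBE0-D3(BJ)/def2-TZVP and 26.9 kcal/mol at ωB97M-V/def2-TZVP. The blind forecast of 34.0 kcal/mol for the barrier in electronic energy above the separated molecules at ωB97M-V/def2-TZVP//B3LYP-D3(BJ)/def2-SVP in the gas phase lies 7.1 kcal/mol over the calculated value. Between the two sides of the reaction, the calculation has a reaction energy of -9.7 kcal/mol in electronic energy between the separate, relaxed molecules of the two sides at ωB97M-V/def2-TZVP//B3LYP-D3(BJ)/def2-SVP in the gas phase.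

The geometry comes next, at a saddle point with a single imaginary frequency of 1032i cm-1. Around H9, the carbon it leaves gives H9-C9 measuring 1.11 Å at the reactant end of the path and H9-C9 measuring 1.27 Å at the transition state. On the other side of that hydrogen, the path ends with H9-C5 measuring 1.12 Å at the product end of the path, and the optimised saddle point has H9-C5 measuring 1.54 Å at the transition state. The forecast of 1.40 Å for H9-C5 is 0.14 Å shorter than the calculated value. The second hydrogen, H1, begins with O1-H1 measuring 0.98 Å at the reactant end of the path and comes to O1-H1 measuring 1.36 Å at the transition state. Its path ends with H1-N8 measuring 1.02 Å at the product end of the path, and the optimised saddle point has H1-N8 measuring 1.15 Å at the transition state. The forecast of 1.25 Å for H1-N8 is 0.10 Å longer than the calculated value and counts as a hit.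

Lengths alone leave open how far each bond has travelled, and bond orders speak to that question. The charges are IAO charges and the bond orders are of Wiberg's kind, in the IAO basis, at B3LYP-D3(BJ)/def2-SVP. The bond order of H9-C5 at the transition state, 0.32, is smaller than that of H1-N8, 0.59, and the bond order of O1-H1 at the transition state, 0.30, is smaller than that of H9-C9, 0.58. Measured against the ends of the path, H9-C5 has covered 34% of the way to its product bond order at the transition state, and H9-C9 has covered 37% of the way to its product bond order. For the bonds around H1, H1-N8 has covered 62% of the way to its product bond order, and O1-H1 has covered 62% of the way to its product bond order. On average the four forming and breaking bonds stand at 49% of their change in bond order. The blind forecast that the transition state would be central holds: this is a central transition state.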